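In `C[Si](C)(C)O[C:5]1=[CH:2][S:4][C@H:1]1C>>C[Si](C)(C)O/[C:5](=[CH:1]\C)[CH:2]=[S:4]`, a trimethylsilyloxy group sits on C5 and a methyl group sits on C1.

As drawn, from left to right, this step is a four-electron ring opening of a 2H-thiete.

What does the reactant look like? In `C[C@@H:1]1[S:4][CH:2]=[C:5]1O[Si](C)(C)C`, the ring has four members: one sulfur and three carbons. S4 is bonded to C1 and to C2, C2 is double-bonded to C5, and C5 is single-bonded to C1. The oxygen of the trimethylsilyloxy group is attached to C5, which carries no hydrogen, and the silicon bears three methyl groups. C2 carries one hydrogen. C1 carries one hydrogen beside its methyl group and is a stereocentre.

Which bonds change? S4-C1 breaks. S4-C2 rises to a double bond, C5-C1 rises to a double bond, and C2-C5 drops to a single bond.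

What comes out? The product `C/[CH:1]=[C:5](/[CH:2]=[S:4])O[Si](C)(C)C` is an isomer of the reactant and an open chain. S4 stands at one end, bonded to C2 alone, as the sulfur of a thioaldehyde. C5 and C1 form the alkene of a silyl enol ether, and the methyl group closes the chain at the other end.

As its zero a barrier has the reactant at its lowest located minimum; the structures are the gas-phase ones throughout, and a solvent model is laid on them in single-point calculations; one level serves throughout, B3LYP-D3(BJ)/def2-SVP, and the energies are electronic.

For this step a barrier of 22.9 kcal/mol in the gas phase stands beside one of 22.3 kcal/mol in a conductor-like polarizable continuum model of toluene; that makes a shift of -0.6 kcal/mol.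

Looking at all 106 counted steps of this class, a median shift of -0.6 kcal/mol is found, and a span of -1.1 kcal/mol to -0.1 kcal/mol for eight of ten; this step is one of the counted; it lies within that span.

Turning to a further step of this class, to get the barrier in the conductor-like model of toluene, take 0.6 kcal/mol off the one in the gas phase, the margin being 0.5 kcal/mol, the span's greatest distance from the median; the margin tells how well the one medium's barrier can stand in for the other's, nothing on the continuum model's accuracy; the margin of this class is larger than half of its median shift (0.5 kcal/mol against 0.6 kcal/mol): in eight of ten counted steps the barrier shifts the same way, by -1.1 kcal/mol at one end and -0.1 kcal/mol at the other, so the class gives the direction and not the size.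

For the step at hand, 22.9 kcal/mol less 0.6 kcal/mol gives 22.3 kcal/mol, the very value computed in the conductor-like model of toluene, to the tenth; had nothing been taken off, 0.6 kcal/mol would lie between the two.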